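A: Start with the bonds that form and break, on this drawing: `[CuH:1]<-1(<-[C]2N(C(C)=C(C)N2C)C)<-[CH2:4]=[CH:3]1CS/C=C(\n1c(C(=O)c2ccc(Br)cc2)noc1=O)C>>[Cu:1](<-[C]1N(C(C)=C(N1C)C)C)[CH2:4][CH2:3]CS/C=C(\n1c(noc1=O)C(=O)c1ccc(cc1)Br)C`

B: By the drawing, C3-H1 forms while Cu1-H1 and Cu1-C3 break.

A: What do you call that event as a whole?

B: What happens here is the shift of a hydride from copper to the inner carbon of a bound alkene.

A: And what sits on the metal?

B: In the starting complex Cu1 bears a tetramethyl imidazolylidene carbene. Beside that carbene, Cu1 holds H1 and grips the alkene C3-C4 side-on. C4 is a terminal methylene, and C3 carries the side chain, which runs through a sulfur atom and a vinyl unit and ends at an oxadiazolone ring bearing a bromobenzoyl group.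

A: And the far end of the drawing?

B: There Cu1 keeps the carbene and holds C4 as an alkyl group. The side chain stays as it was, with its ring and its bromine untouched.

A: What of the other way the alkene can add?

B: The direction of addition was set by the drawing and not found by the calculation, and the direction with Cu1 on C3 is not told here.

A: And the sulfur, or the carbonyl on the ring, as partners for H1?

B: No other reactive group of the molecule was tried.

A: Which spin state are we on?

B: The complex was taken as a singlet throughout.

A: Now the shape at the three points.

B: Both energies and geometries rest on a neural network potential, OrbMol v2; the potential was trained to reproduce ωB97M-V/def2-TZVPD, and a small network, taught at that level on copper hydride insertions that leave copper on the inner carbon and on like steps at other metals, but on none that leave copper on the end carbon, corrected both geometries and energies.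

A: Follow H1 first.

B: In the first minimum Cu1-H1 is 1.57 Å, at the transition state 1.63 Å. At the saddle point C3-H1 is 1.58 Å.

A: And the carbon that leaves copper?

B: Cu1-C3 passes from 2.04 Å in the first minimum to 2.05 Å at the transition state.

A: What does the alkene itself do over that stretch?

B: In the first minimum C3-C4 is 1.38 Å, at the saddle point 1.44 Å.

A: And the alkyl copper, in the second minimum?

B: No bond lengths are given for the end, as too few were checked.

A: Then the energies.

B: Values are gas-phase electronic energy, counted from the starting minimum.

A: The path crosses an 11.6 kcal/mol barrier.

B: The path started from one starting conformer.

A: And where does it land?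

B: The step ends 25.3 kcal/mol below its start.

A: What does the alkyl copper face, then?

B: It faces 36.9 kcal/mol for the reverse step.

A: Any caution on those figures?

B: Zero-point energy is missing from the electronic energies, while a hydrogen moves in this step.

A: And the rest of the cycle?

B: The earlier and later steps of the cycle were left out.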